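Student: What is each molecule in this step, and which bonds change between them?

Tutor: Start with what sits on the reacting atoms in the reaction as drawn, `C[C:2](=O)[O:9]/[CH:5]=[CH:3]\[CH:4]=[N:6]\c1cccnc1>>C[C:2](=O)[N:6](c1cccnc1)/[CH:4]=[CH:3]\[CH:5]=[O:9]`. As drawn, from left to right, this step is a 1,5-shift of an acyl group from oxygen to nitrogen.

On the left, C2 is a carbonyl carbon that carries a methyl group, and its third partner is O9. The other partner of O9 is C5, one end of the C3-C5 double bond. C3 is joined by a single bond to C4, and C4 is doubly bonded to N6. N6 also carries a pyridine ring, attached at a ring carbon two bonds from the ring nitrogen. The reactant is an enol ester at one end of a chain of five atoms, O9, C5, C3, C4 and N6, and an imine at the other end.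

On the right, N6 has three single-bonded partners: C2, C4 and the ring carbon. The product is an amide, and its chain ends in an aldehyde at C5, which bears O9 as its carbonyl oxygen.

The new bond is N6-C2, and O9-C2 is gone: C2 passes from O9 to N6. Along the chain, C4-C3 rises to a double bond and C5-O9 rises to a double bond. N6-C4 drops to a single bond, and C3-C5 drops to a single bond.

Each reaction energy is taken between the reactant and the product, each at its lowest located minimum; both levels are run on one set of geometries, from B3LYP-D3(BJ)/def2-SVP; all energies are electronic energies in the gas phase. The reaction energy of this step is -0.9 kcal/mol at B3LYP-D3(BJ)/def2-SVP, -0.3 kcal/mol at B3LYP-D3(BJ)/def2-TZVP: a shift of +0.6 kcal/mol. Among the 156 steps counted for this class, the shift has its median at +1.5 kcal/mol; +0.6 kcal/mol to +2.4 kcal/mol holds eight of ten; among those counted, this step lies at the lower end of that span. On a further step of the class, add 1.5 kcal/mol to the value at B3LYP-D3(BJ)/def2-SVP, and the result estimates its reaction energy at B3LYP-D3(BJ)/def2-TZVP; the margin is 0.9 kcal/mol, that span's farthest reach from its median; what the margin covers is the shift's spread among the counted steps, not the error of either level. Worked on this step, -0.9 kcal/mol plus 1.5 kcal/mol makes 0.6 kcal/mol, against -0.3 kcal/mol at B3LYP-D3(BJ)/def2-TZVP, 0.9 kcal/mol away, inside the margin.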